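`O=C1[NH:5][CH:9]=[N:3][CH2:6]1`

Three bonds carry the change as drawn: H6-H9 forms, C9-H9 breaks, and C6-H6 breaks. The starting molecule is `O=C1[NH:5][CH:9]=[N:3][CH2:6]1`, a ring of five atoms with a carbonyl group. The products are `[H][H]` and `[O-]C1=[CH:6][N:3]=[C:9]=[NH+:5]1`.

What do the structures say about the places of the two hydrogens? H9 sits on C9, the carbon between the two nitrogens N5 and N3. H6 sits on C6, the saturated carbon next to the carbonyl carbon. C9 and C6 are both bonded to N3, so the two hydrogens are separated by three ring atoms. The atoms H9, C9, N3, C6 and H6 make up the ring of five reacting atoms at the transition state. In the ring product an oxygen carries a formal negative charge and N5 a formal positive charge, and C9 is drawn with two double bonds.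

Several things are open. How high is the climb to the loss of the hydrogen molecule? Where on the path does the transition state lie? Which of the changing bonds has come further there? Does all of it happen in one go, or in separate stages?

Two conventions are needed for what comes next. For the bonds, by bond order is meant the Wiberg bond order in the IAO basis, by charge the IAO charge. For the energies, the level is B3LYP-D3(BJ)/def2-SVP in the gas phase and the energies are given in electronic energy, unless something else is named; a barrier is counted from the minimum at the reactant end of the path.

Where do the two hydrogens stand on the way up, and how much of each bond to carbon is left? The calculation gives a point to look at: at 25% of the stretch of the path in which the bonds change the electronic energy at B3LYP-D3(BJ)/def2-SVP in the gas phase is 115.4 kcal/mol above the minimum at the reactant end of the path, with H6-H9 at 1.51 Å (bond order 0.08), C9-H9 at 1.18 Å (0.79), C6-H6 at 1.33 Å (0.69).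

The next thing to look for is the top of the path. How high is it? The calculation gives a barrier of 126.6 kcal/mol in electronic energy above the minimum at the reactant end of the path at B3LYP-D3(BJ)/def2-SVP in the gas phase. On the same geometries it gives a barrier of 130.0 kcal/mol in electronic energy above the minimum at the reactant end of the path at ωB97M-V/def2-TZVP//B3LYP-D3(BJ)/def2-SVP in the gas phase.

Where does this top lie within the bond changes? According to the calculation, the transition state lies at 43% of the stretch of the path in which the bonds change. Further, judged by how far the bond changes have come, the transition state is central.

How do the two bonds to carbon compare at that place? The calculation finds that at the transition state, C9-H9 is less advanced than C6-H6.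

And how does the new bond between the hydrogens compare with the bond from C6 to its hydrogen? Here at the transition state, H6-H9 is less advanced than C6-H6.

At what point of the stretch does each bond pass its own midpoint? For the bond at the saturated carbon, C6-H6 is half changed at 38% of the stretch of the path in which the bonds change. For the bond at the carbon between the nitrogens, C9-H9 is half changed at 47% of that stretch. For the bond between the hydrogens, H6-H9 is half changed at 50% of that stretch.

Is there a pause anywhere between these changes? The calculation finds that along the path the bonds change in one stage.

What remains is the far end of the stretch. There the things to look at are the distance between the two hydrogens, their distances from the ring carbons they came from, and the energy at which the pair of products is left. The calculation shows that at 99% of the stretch of the path in which the bonds change the electronic energy at B3LYP-D3(BJ)/def2-SVP in the gas phase is 99.7 kcal/mol above the minimum at the reactant end of the path, with H6-H9 at 0.79 Å (bond order 0.92), C9-H9 at 2.00 Å (0.07), C6-H6 at 2.36 Å (0.02).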